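`C[C:3]#[N+:8][C-:9](c1ccc(C#N)cc1)[CH:4]=[CH2:7]`

As drawn, the carbon C3 at one end of the reacting chain bears a methyl group, the carbon C9 bears a para-cyanophenyl group, and C9 is also joined to a vinyl group made up of C4 and C7, with C7 as its methylene end. The step as drawn is `C[C:3]#[N+:8][C-:9](c1ccc(C#N)cc1)[CH:4]=[CH2:7]>>C[C:3]1=[N:8][C:9](c2ccc(C#N)cc2)=[CH:4][CH2:7]1`. As drawn, from left to right, this step is a 1,5-electrocyclisation of a C-vinyl nitrile ylide. The reactant, `[CH2:7]=[CH:4][C-:9]([N+:8]#[C:3]C)c1ccc(C#N)cc1`, is an open chain of five atoms, C3, N8, C9, C4 and C7, with a positive formal charge on N8 and a negative formal charge on C9. Its C3-N8 bond is drawn as a triple bond, and its C4-C7 bond as a double bond. The product, `C[C:3]1=[N:8][C:9](c2ccc(C#N)cc2)=[CH:4][CH2:7]1`, is a neutral molecule with a five-membered ring that holds one nitrogen atom. The new bond on the product side is C3-C7, a carbon-carbon single bond between the two ends of the chain, and it closes that ring. C4-C7 drops to a single bond, and C9-C4 rises to a double bond. C3-N8 is drawn as a double bond in the product, one of its three bonds gone. Both formal charges of the reactant are gone from N8 and C9 in the drawing of the product. The two reaction energies told here are taken between the reactant and the product, each at its lowest located minimum, as the product side's energy less the reactant side's; a single level serves throughout, B3LYP-D3(BJ)/def2-SVP in the gas phase, for geometries and harmonic frequencies too; in this class one molecule becomes another; free energies are for ideal gases at 298.15 K, each species at 1 atm. The electronic reaction energy of this step, -42.5 kcal/mol, becomes -39.1 kcal/mol in free energy: the correction amounts to +3.4 kcal/mol. Of this correction +0.9 kcal/mol is zero-point energy and thermal enthalpy and +2.5 kcal/mol the entropy term. Across all classes, over 14,077 computed steps in which one molecule becomes another (none larger than 26 non-hydrogen atoms), 0.0 kcal/mol is the median correction, and from -1.7 kcal/mol to +2.8 kcal/mol lie four in five; for a step whose class is not counted, that gives: the electronic reaction energy as it stands, margin 2.8 kcal/mol. Set apart as this class, 99 counted steps show a median correction of +3.4 kcal/mol, with +2.6 kcal/mol to +4.0 kcal/mol for four in five; the step told here stands inside that range. The finer rule puts the reaction energy in free energy of a further step of the class at its electronic reaction energy plus 3.4 kcal/mol, margin 0.8 kcal/mol (how far that range reaches from its median); the margins told here describe the correction's spread, not the reaction energy's accuracy. Here the rule by the count of molecules leaves -42.5 kcal/mol as it stands, and the calculation gives -39.1 kcal/mol: a gap of 3.4 kcal/mol, outside that rule's margin of 2.8 kcal/mol. The class's rule on this step: -42.5 kcal/mol plus 3.4 kcal/mol gives -39.1 kcal/mol, which is the computed value to the tenth; the nearer estimate is the class's. With the geometries unchanged, a better level, ωB97M-V/def2-TZVP, gives this step an electronic reaction energy of -52.1 kcal/mol.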